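`CS[C:2](=[S:7])[O:6][C:4](C)(CC1CC1)[CH3:9]`

Start with the groups. C4 is the carbon that carries the oxygen O6, and it also holds a methyl group, a cyclopropylmethyl group and a second methyl carbon, C9. H9 is one of the hydrogens on C9. O6 leads on to C2, which bears the doubly bonded sulfur S7 and a methylsulfanyl group. The cyclopropane ring has three carbons, and none of them carries a label here.

The step as drawn: `CS[C:2](=[S:7])[O:6][C:4](C)(CC1CC1)[CH3:9]>>CS[C:2]([SH:7])=[O:6].C[C:4](CC1CC1)=[CH2:9]`.

The step drawn here, read from left to right, is a Chugaev elimination.

Reading across the arrow: H9-S7 forms, H9-C9 breaks and C4-O6 breaks. C9-C4 rises to a double bond, O6-C2 rises to a double bond, and C2-S7 drops to a single bond. The right-hand side holds two separate molecules. One is `CS[C:2](=[O:6])[SH:7]`, where C2 keeps its methylsulfanyl group and S7 now holds the former H9. The other is `[CH2:9]=[C:4](C)CC1CC1`, where C4 keeps its methyl and cyclopropylmethyl groups. At the saddle point the reacting atoms H9, S7, C2, O6, C4 and C9 form a ring of six atoms.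

The saddle point and the minima on both sides were optimised at B3LYP-D3(BJ)/def2-SVP, in gas phase. Every other level here is a single point on those structures. How high is the barrier at the level of the optimisation? What does each single point give for it? And what do the same levels give for the energy between the two sides?

What follows is electronic energy at B3LYP-D3(BJ)/def2-SVP in the gas phase, with each barrier counted from the reactant at its lowest located minimum, wherever nothing else is named. The calculation gives a 27.3 kcal/mol barrier above the reactant at its lowest located minimum, in electronic energy at B3LYP-D3(BJ)/def2-SVP in the gas phase. Next on the list of single points comes a 27.2 kcal/mol barrier above the reactant at its lowest located minimum, in electronic energy at B3LYP-D3(BJ)/6-31G(d)//B3LYP-D3(BJ)/def2-SVP in the gas phase. The second single point brings a 29.7 kcal/mol barrier above the reactant at its lowest located minimum, in electronic energy at ωB97X-D/6-311+G(d,p)//B3LYP-D3(BJ)/def2-SVP in the gas phase. The remaining single point brings a 30.9 kcal/mol barrier above the reactant at its lowest located minimum, in electronic energy at ωB97X-D/def2-TZVP//B3LYP-D3(BJ)/def2-SVP in the gas phase.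

Now the two sides of the step. The optimisation level has a reaction energy of 15.4 kcal/mol between the separate, relaxed molecules of the two sides, in electronic energy at B3LYP-D3(BJ)/def2-SVP in the gas phase. The single points, in the same order, begin with a reaction energy of 17.9 kcal/mol between the separate, relaxed molecules of the two sides, in electronic energy at B3LYP-D3(BJ)/6-31G(d)//B3LYP-D3(BJ)/def2-SVP in the gas phase. After that stands a reaction energy of 12.4 kcal/mol between the separate, relaxed molecules of the two sides, in electronic energy at ωB97X-D/6-311+G(d,p)//B3LYP-D3(BJ)/def2-SVP in the gas phase. The list closes with a reaction energy of 10.7 kcal/mol between the separate, relaxed molecules of the two sides, in electronic energy at ωB97X-D/def2-TZVP//B3LYP-D3(BJ)/def2-SVP in the gas phase.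

Back to the barrier, each single point now held against the level of the optimisation, in the same order. Going from B3LYP-D3(BJ)/def2-SVP to B3LYP-D3(BJ)/6-31G(d)//B3LYP-D3(BJ)/def2-SVP, in electronic energy in the gas phase, moves the barrier, counted from the reactant at its lowest located minimum, by 0.1 kcal/mol: the two values count as about the same. For the next one, going from B3LYP-D3(BJ)/def2-SVP to ωB97X-D/6-311+G(d,p)//B3LYP-D3(BJ)/def2-SVP, in electronic energy in the gas phase, raises the barrier, counted from the reactant at its lowest located minimum, by 2.4 kcal/mol. For the remaining one, going from B3LYP-D3(BJ)/def2-SVP to ωB97X-D/def2-TZVP//B3LYP-D3(BJ)/def2-SVP, in electronic energy in the gas phase, raises the barrier, counted from the reactant at its lowest located minimum, by 3.6 kcal/mol.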